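`Fc1ccc([C:5]#[N+:4][O-:8])cc1.FC(F)(F)[C:9]#[CH:1]>>Fc1ccc(-[c:5]2[n:4][o:8][cH:1][c:9]2C(F)(F)F)cc1`

`Fc1ccc([C:5]#[N+:4][O-:8])cc1.COC[C:9]#[CH:1]>>COC[c:9]1[c:5](-c2ccc(F)cc2)[n:4][o:8][cH:1]1`

One class holds both reactions shown: taken from left to right as drawn, either one is a 1,3-dipolar cycloaddition of a nitrile oxide to an alkyne.

In the trifluoromethyl member and the methoxymethyl member alike, the left-hand side holds the same para-fluorophenyl nitrile oxide, with the chain C5-N4-O8, and a terminal alkyne with its triple bond between C9 and C1. N4 carries a positive formal charge and O8 a negative one. The right-hand side of each member is a single molecule built on a five-membered ring of C5, N4, O8, C1 and C9, and it carries no formal charges. Two bonds are new on that side: C5-C9 and O8-C1, which close the ring. Gone are the triple bonds C5-N4 and C9-C1, although each of these atom pairs remains bonded within the ring.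

The one group that is changed stands on C9. In the trifluoromethyl member, C9 bears a carbon with three fluorines. In the methoxymethyl member, C9 bears a methylene carbon, followed by the ether oxygen and its methyl group. On both sides of each reaction the group is attached directly to C9, an atom whose bonds change. On the left-hand side C9 is an alkyne carbon; on the right-hand side it is a ring carbon between C5 and C1. N4 and O8 are the two ring atoms that are not neighbours of C9.

The level B3LYP-D3(BJ)/def2-SVP and the gas phase are common to the four reaction energies; the structures of reactants and products were optimised once, at B3LYP-D3(BJ)/def2-SVP, and their harmonic frequencies come from that level too; two reaction energies within 1.0 kcal/mol of each other are too close to call; otherwise the more negative one is named as the lower; both reaction energies are defined alike: the difference between the separate, relaxed molecules of the two sides, with the left-hand side subtracted; the zero-point-corrected energy of a molecule is its electronic energy together with what its harmonic vibrations hold at absolute zero.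

The trifluoromethyl member's reaction energy in electronic energy amounts to -86.0 kcal/mol, the methoxymethyl member's to -83.3 kcal/mol: a difference of 2.7 kcal/mol, and the trifluoromethyl member lies lower.

For the reaction energy in the zero-point-corrected energy the calculation returns -81.3 kcal/mol for the trifluoromethyl member and -78.2 kcal/mol for the methoxymethyl member: the trifluoromethyl member is lower in reaction energy by 3.1 kcal/mol.

On paper, the methoxymethyl member's reaction forwards and the trifluoromethyl member's backwards add up to an exchange, whose energy is the methoxymethyl member's reaction energy less the trifluoromethyl member's.

The step from electronic energy to the zero-point-corrected energy changes the reaction energy of the trifluoromethyl member by +4.7 kcal/mol and that of the methoxymethyl member by +5.1 kcal/mol; the difference between the two changes by 0.4 kcal/mol, from +2.7 kcal/mol to +3.1 kcal/mol.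

From 172 reactions of this class 245 pairs were formed and counted: signs aside, the median is 4.8 kcal/mol for a reaction energy's shift and 0.2 kcal/mol for a difference's change, and 0.4 kcal/mol bounds the change in eight pairs out of ten; a lower member is named in electronic energy in 156 pairs; in the zero-point-corrected energy that member stays lower in 152, gives way in none, and the call is too close in 4; this pair was itself counted for the class.

On a further pair from this class, take the difference as it stands in electronic energy and use that value in the zero-point-corrected energy: eight pairs out of ten stay within 0.4 kcal/mol; the lower member stays the lower in 152 of 156 pairs that can be ranked; one reaction energy alone shifts by 4.8 kcal/mol in the median, at least double the 0.2 kcal/mol of a difference; whether the harmonic treatment is right in itself, these counts do not say.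

This pair: a change of 0.4 kcal/mol in the difference, within the 0.4 kcal/mol that covers eight pairs in ten; the ranking is the same both times: the trifluoromethyl member lies lower in electronic energy and in the zero-point-corrected energy.

How often such an estimate holds was counted on some computed cases of the class; for further cases it may hold less often.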